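Let us start with what the forecaster has in front of it, and what it lacks. It sees the reactant `N[C:4]1=[N:6]C[CH:2]=[C:5]1N` and the product `N[C:4]1=[C:5](N)[CH:2]2C[N:6]12`, the bonds that change, the method and the medium. It sees no energy, no length, no bond order from the calculation.

We can read the same drawings ourselves. The reactant is a five-membered ring. C2 is double-bonded to C5, C5 is joined to C4, and C4 is double-bonded to N6. A methylene group links N6 back to C2. C4 and C5 each carry an amino group. In the product a new bond C2-N6 forms. That bond is shared by a four-membered ring and a three-membered ring. In the drawings C5-C2 drops to a single bond, C4-C5 rises to a double bond, and C4-N6 drops to a single bond.

Now the reasoning from the drawings alone. The forecaster pictured a four-electron electrocyclic closure of the unit that runs from C2 to N6. It reasoned that the small ring would deny the two ends the conrotatory twist that such a thermal closure would want. The forecaster argued that the forced disrotatory motion would make the step electronically disfavoured. It thought that the fused bicycle would give up the conjugation and would be costly to build, so the barrier was expected to be large. The amino groups were expected to polarise the unit and soften this, yet the forecaster judged that they could do little for the barrier. The forecaster concluded that the saddle point should lie toward the product side, with the two ends already close.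

Then we turn to the calculation, and we begin with geometry. The optimised saddle point has a single imaginary frequency of 850i cm-1, and the path runs in one stage. For the new bond we find C2-N6 measuring 1.93 Å at the transition state, against C2-N6 measuring 1.50 Å at the product end of the path. On that distance, the blind forecast of 1.95 Å for C2-N6 at the transition state is 0.02 Å longer than the calculated value and counts as a hit.

Next we ask how far the bonding has come. A word on definitions: the charges are IAO charges and the bond orders are of Wiberg's kind, in the IAO basis, at B3LYP-D3(BJ)/def2-SVP. The new contact shows a C2-N6 bond order of 0.53 at the transition state, and C2-N6 has covered 51% of the way to its product bond order. Around the ring we read a C5-C2 bond order of 1.09, a C4-C5 bond order of 1.34 and a C4-N6 bond order of 1.13. As to where the saddle point sits on the path, the blind forecast that the transition state would be late does not hold: this is a central transition state.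

The two ends also carry charge. C2 goes from a charge of -0.24 e on C2 at the reactant end of the path to a charge of 0.04 e on C2 at the transition state. For the nitrogen end we have a charge of -0.38 e on N6 at the reactant end of the path and a charge of -0.46 e on N6 at the transition state.

What remains on the board is the energy, and here is the convention: what follows is electronic energy at ωB97M-V/def2-TZVP on geometries from B3LYP-D3(BJ)/def2-SVP in the gas phase wherever nothing else is named, with each barrier counted from the minimum at the reactant end of the path. Between the two ends the computed path has a reaction energy in electronic energy between the minima at the two ends of the path at ωB97M-V/def2-TZVP//B3LYP-D3(BJ)/def2-SVP in the gas phase that comes to 61.0 kcal/mol. The climb to the saddle point is a barrier in electronic energy above the minimum at the reactant end of the path at ωB97M-V/def2-TZVP//B3LYP-D3(BJ)/def2-SVP in the gas phase that comes to 84.8 kcal/mol. The blind forecast of 55.0 kcal/mol for the barrier in electronic energy above the minimum at the reactant end of the path at ωB97M-V/def2-TZVP//B3LYP-D3(BJ)/def2-SVP in the gas phase lies 29.8 kcal/mol under the calculated value.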